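Student: How do I estimate the barrier and the geometry of the saddle point for this fragmentation when all I have is the drawing?

Here is the problem as it is set. The step is `[H]/N=[C:8](N)/[CH:6]=[C:9](/C)[CH:5]=O>>C[C:9]#[CH:6].[H]/N=[C:8](\N)[CH:5]=O`. The level is ωB97M-V/def2-TZVP//B3LYP-D3(BJ)/def2-SVP in the gas phase and the energies are given in electronic energy, unless something else is named; a barrier is counted from the minimum at the reactant end of the path. Wanted are the barrier and the three distances C8-C5, C8-C6 and C9-C5 at the transition state.

Begin with the drawing. C8 carries the imine nitrogen and the amino group and is bonded to C6. C6 is doubly bonded to C9, and C9 bears a methyl group and the formyl carbon C5. On the product side C8 is joined to C5, and C6 and C9 are the two ends of the triple bond of propyne. So C8-C5 forms, C8-C6 breaks and C9-C5 breaks. The reacting atoms C8, C6, C9 and C5 make a ring of four atoms at the transition state.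

What would one expect from that alone? The forecaster reasoned that a tight four-centre arrangement should be costly, since two carbon-carbon single bonds would be partly broken while only one would be partly made. It thought that the nitrogen lone pairs on the amidine and the carbonyl group on C5 would ease the shift only somewhat. The forecaster expected both breaking bonds to be strongly stretched, with C8-C6 stretched the more, since the migrating carbon should have the longest way to travel.

Now the energy. The optimised saddle point, with a single imaginary frequency of 836i cm-1, stands at a barrier of 95.4 kcal/mol in electronic energy above the minimum at the reactant end of the path at ωB97M-V/def2-TZVP//B3LYP-D3(BJ)/def2-SVP in the gas phase. The blind forecast of 68.0 kcal/mol for the barrier in electronic energy above the minimum at the reactant end of the path at ωB97M-V/def2-TZVP//B3LYP-D3(BJ)/def2-SVP in the gas phase lies 27.4 kcal/mol under the calculated value.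

Turn to the geometry of the four-membered ring, which has 1.79 Å for C8-C5 and 2.10 Å for C8-C6 and 1.63 Å for C9-C5 at the transition state. For the bond from the amidine carbon to the alkene, the forecast of 2.15 Å for C8-C6 is 0.05 Å longer than the calculated value and counts as a hit. The forecast of 2.05 Å for C9-C5 is 0.42 Å longer than the calculated value.

How far has each bond changed? Here charges are IAO charges and bond orders are Wiberg bond orders in the IAO basis, at B3LYP-D3(BJ)/def2-SVP. By that count, C8-C6 has covered 74% of the way to its product bond order at the transition state, and C9-C5 has covered 35% of the way to its product bond order. For the new bond, C8-C5 has covered 61% of the way to its product bond order.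

The answer: a barrier of 95.4 kcal/mol in electronic energy above the minimum at the reactant end of the path at ωB97M-V/def2-TZVP//B3LYP-D3(BJ)/def2-SVP in the gas phase; C8-C5 at 1.79 Å and C8-C6 at 2.10 Å and C9-C5 at 1.63 Å at the transition state.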